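On the left of `CN[CH:5]=[O:8].C[C:1](=O)[CH:9](C)[CH3:4]>>C[CH:9]=[CH2:4].CN[CH:5]([OH:8])[C:1](C)=O` a methylamino group sits on the formyl carbon C5, and a methyl group and the branched carbon C9 sit on the ketone carbon C1.

Sorted by what happens to the bonds, this step stands with steps that start from two molecules, from a public data set, recomputed at one level, in which likewise a carbon-carbon bond forms, a hydrogen-oxygen bond forms, a carbon-carbon bond breaks, a carbon-hydrogen bond breaks, a carbon-carbon single bond becomes a double bond and a carbon-oxygen double bond becomes a single bond. The sorting looks at the changing bonds and at which of them share an atom, at nothing beyond in the molecules; the members hold up to 10 non-hydrogen atoms.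

What does the formamide bring to the step? C5 bears a hydrogen, the nitrogen and a double bond to O8. That nitrogen carries a methyl group and one hydrogen.

What does the ketone bring? C1 bears a carbonyl oxygen, a methyl group and C9. C9 bears one hydrogen, a methyl group and C4. C4 is a methyl carbon as well, and H4 is one of its three hydrogens.

Which bonds change in the carbon framework? C9-C1 breaks and C1-C5 forms: the acetyl group on C9 becomes an acetyl group on C5.

Where does H4 end up? C4-H4 breaks and H4-O8 forms, which places H4 on the oxygen of the formamide.

Which bonds change their order? C5-O8 drops to a single bond, and C9-C4 rises to a double bond.

What shape do the reacting atoms take at the saddle point? C1, C5, O8, H4, C4 and C9 form a ring of six atoms there.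

What is new in the products? C9 and C4 now belong to propene, and C5 bears a hydroxyl group, the acetyl group, the methylamino group and its hydrogen.

The two barriers are taken from the separated molecules; one level serves throughout, B3LYP-D3(BJ)/def2-SVP in the gas phase, for geometries and harmonic frequencies too; in this class two molecules meet at the saddle point. At absolute zero the vibrations still hold energy, the zero-point energy; its change up to the saddle point corrects the electronic barrier. The electronic barrier of this step, 79.9 kcal/mol, becomes 76.7 kcal/mol with zero-point energy: the correction amounts to -3.2 kcal/mol. -2.1 kcal/mol is the median correction over 48 of the class's steps, and -3.6 kcal/mol to -0.9 kcal/mol holds four in five of them; the step told here lies inside that range. To estimate a further step of this class, take 2.1 kcal/mol off its electronic barrier and expect to be within 1.5 kcal/mol, as for at least four in five counted steps. Here: 77.8 kcal/mol with the median correction, 76.7 kcal/mol by the calculation: 1.1 kcal/mol apart, inside the margin. This step's electronic barrier is better taken from ωB97M-V/def2-TZVP, which on the same geometries gives 89.6 kcal/mol.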